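`C[CH:5]=[O:8].[H]/N=[CH:4]\[NH2:9]`

Which bonds have to be made and broken here, and between which of the named atoms C5, O8, C4, N9, H9 and H4? Take the step as drawn: `C[CH:5]=[O:8].[H]/N=[CH:4]\[NH2:9]>>C[CH2:5][OH:8].N=[C:4]=[NH:9]`. A carbon-hydrogen bond forms, a hydrogen-oxygen bond forms, a carbon-hydrogen bond breaks, a hydrogen-nitrogen bond breaks, a carbon-nitrogen single bond becomes a double bond and a carbon-oxygen double bond becomes a single bond: this pattern the step shares with the other members of its class, steps that start from two molecules, all from a public data set, all recomputed alike. Membership goes by the changing bonds and by which of them share an atom, not by what else the molecules bear; the largest member has 9 non-hydrogen atoms.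

What is each molecule? One partner is acetaldehyde, `C[CH:5]=[O:8]`: C5 carries a methyl group and one hydrogen of its own, and it is doubly bonded to O8. The other is formamidine, `[H]/N=[CH:4]\[NH2:9]`: C4 carries H4, a double bond to an unlabelled imine nitrogen with one hydrogen on it, and a single bond to N9, an amino nitrogen that carries H9 and one other hydrogen.

Which hydrogens travel? You have two, H4 and H9, and both start on the formamidine. H4 passes from C4 to C5: the H4-C4 bond breaks and the C5-H4 bond forms. H9 passes from N9 to O8: the N9-H9 bond breaks and the O8-H9 bond forms. N9-C4 rises to a double bond, and C5-O8 drops to a single bond. At the saddle point the reacting atoms form a ring of six atoms.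

What comes out? You get ethanol, `C[CH2:5][OH:8]`, with H4 new on C5 and H9 new on O8, and carbodiimide, `N=[C:4]=[NH:9]`, where C4 bears no hydrogen and stands between two double bonds to nitrogen.

Barriers from the separated molecules, in electronic energy, in the gas phase, on geometries optimised at B3LYP-D3(BJ)/def2-SVP. 37.9 kcal/mol at B3LYP-D3(BJ)/def2-SVP, 46.5 kcal/mol at ωB97M-V/def2-TZVP: this step's barrier moves by +8.6 kcal/mol between the two. The 47 steps of its class computed alike show +9.7 kcal/mol in the median for that change, eight of ten between +8.6 kcal/mol and +10.5 kcal/mol: this step lies at the lower edge of that span. What carries over to a next step computed alike is the barrier at B3LYP-D3(BJ)/def2-SVP plus the class's median, with an allowance of 1.1 kcal/mol, as an estimate of the barrier at ωB97M-V/def2-TZVP: in the class itself that held for eight of ten or more of the steps. This step's own barriers, 37.9 kcal/mol at B3LYP-D3(BJ)/def2-SVP and 46.5 kcal/mol at ωB97M-V/def2-TZVP, differ by 8.6 kcal/mol; with the median added the sum reads 47.6 kcal/mol and misses by 1.1 kcal/mol: within the allowance. The 47 steps counted include this step.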